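`c1ccc([N+:4](=[CH2:5])[O-:9])cc1.COC[C:6]#[C:1]C`

Start with the ring of five atoms in which the bonds change: C5, N4, O9, C1 and C6, taken in that order around the ring. Here is the reaction as drawn: `c1ccc([N+:4](=[CH2:5])[O-:9])cc1.COC[C:6]#[C:1]C>>COC[C:6]1=[C:1](C)[O:9][N:4](c2ccccc2)[CH2:5]1`. As drawn, from left to right, this step is a 1,3-dipolar cycloaddition of a nitrone to an alkyne.

Take the left-hand partner, `c1ccc([N+:4](=[CH2:5])[O-:9])cc1`. You can see that N4 carries the phenyl ring and a positive formal charge. It is joined by a double bond to C5, a methylene end, and by a single bond to O9, which carries the negative formal charge. That partner supplies three atoms of your ring. The other partner, `COC[C:6]#[C:1]C`, supplies the remaining two: C6 and C1, joined by a triple bond. C6 bears the methoxymethyl group and C1 bears a methyl group.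

Now read the right-hand side, `COC[C:6]1=[C:1](C)[O:9][N:4](c2ccccc2)[CH2:5]1`, and count around with me. C5 is bonded to C6, C6 to C1, C1 to O9, O9 to N4 and N4 back to C5, so the ring is closed. Two bonds form, C5-C6 and O9-C1. C5-N4 drops to a single bond. C6-C1 is triple on the left and double on the right, and that double bond lies inside the new ring. The phenyl ring stays on N4, the methyl group stays on C1, and the drawn product carries no formal charges.

You need two conventions in hand before any numbers. The bond orders are of Wiberg's kind, in the IAO basis. The setting, unless another is named: electronic energy, B3LYP-D3(BJ)/def2-SVP, the gas phase, with a barrier measured from the complex of the two partners.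

Now follow the path from the reactant end, with your eye on C5-C6 and O9-C1: at 26% of the stretch of the path in which the bonds change, the electronic energy at B3LYP-D3(BJ)/def2-SVP in the gas phase is 12.3 kcal/mol above the complex of the two partners, with C5-C6 at 2.39 Å (bond order 0.17), O9-C1 at 2.36 Å (0.14).

Where does the transition state lie? The transition state is reached at 39% of the stretch of the path in which the bonds change.

How high is it? In the calculation the climb comes out as a barrier of 13.8 kcal/mol at B3LYP-D3(BJ)/def2-SVP in the gas phase, in electronic energy, above the complex of the two partners. Right beside it stands a barrier of 16.8 kcal/mol at ωB97M-V/def2-TZVP//B3LYP-D3(BJ)/def2-SVP in the gas phase, in electronic energy, above the complex of the two partners.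

Is this an early or a late transition state? Early or late is judged here by the bond orders: on average the two forming bonds have come 28% of their way at the transition state (early under 40%, late over 60%), which makes it early; the place on the way, in per cent of the stretch, is a second measure. Along the path the bonds change in one stage.

Now cross to the other side of the saddle point and look again at C5-C6 and O9-C1, where you find that at 98% of the stretch of the path in which the bonds change, the electronic energy at B3LYP-D3(BJ)/def2-SVP in the gas phase is 32.6 kcal/mol below the complex of the two partners, with C5-C6 at 1.54 Å (bond order 0.97), O9-C1 at 1.43 Å (0.97). The path goes on beyond the point at 98% of that stretch: the energy there is still 13.6 kcal/mol above the minimum at the product end of the path. For the whole step the calculation gives a reaction energy of -46.2 kcal/mol at B3LYP-D3(BJ)/def2-SVP in the gas phase, in electronic energy, between the minima at the two ends of the path.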